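How high is the barrier of this step, and how far does that number differ from one level of theory to another?

Start with the drawing, `c1ccc([N-:1][N+:4]#[CH:6])cc1.CCC[C:2]#[N:9]>>CCC[c:2]1[n:1](-c2ccccc2)[n:4][cH:6][n:9]1`. In the molecule with the phenyl ring, N1 carries that ring and the negative charge; its neighbour N4 carries the positive charge and a triple bond to C6, and C6 bears one hydrogen. In the other molecule, C2 carries the propyl chain and a triple bond to N9. The product is a ring of five atoms, with the phenyl ring on N1 and the propyl chain on C2. Two bonds form: C6-N9 and N1-C2. The step drawn here, read from left to right, is a 1,3-dipolar cycloaddition of a nitrile imine to a cyano group.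

The saddle point and the minima on both sides were optimised at B3LYP-D3(BJ)/def2-SVP, and every other level here is a single point on those same structures. That leaves three open questions. How high does the saddle point stand above the two separated molecules at the level of the optimisation? What do the other levels give for the same structures? And how far does each of them lie from that first figure?

Unless something else is named, an energy here is an electronic energy at B3LYP-D3(BJ)/def2-SVP in the gas phase and a barrier is counted from the separated molecules. For the saddle point of this step, the calculation gives a barrier that comes to 5.3 kcal/mol in electronic energy above the separated molecules at B3LYP-D3(BJ)/def2-SVP in the gas phase. A single point on the same structures yields a barrier that comes to 10.3 kcal/mol in electronic energy above the separated molecules at B3LYP/def2-SVP//B3LYP-D3(BJ)/def2-SVP in the gas phase. The next single point brings a barrier that comes to 7.9 kcal/mol in electronic energy above the separated molecules at B3LYP-D3(BJ)/def2-TZVP//B3LYP-D3(BJ)/def2-SVP in the gas phase. Then comes a barrier that comes to 9.0 kcal/mol in electronic energy above the separated molecules at M06-2X/6-311+G(d,p)//B3LYP-D3(BJ)/def2-SVP in the gas phase. The series of barriers closes with a barrier that comes to 7.6 kcal/mol in electronic energy above the separated molecules at ωB97X-D/def2-SVP//B3LYP-D3(BJ)/def2-SVP in the gas phase.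

Now the other end of the step, the product ring set against the two starting molecules. The optimised structures carry a -77.7 kcal/mol reaction energy in electronic energy between the separate, relaxed molecules of the two sides at B3LYP-D3(BJ)/def2-SVP in the gas phase. Beside it stands a -71.0 kcal/mol reaction energy in electronic energy between the separate, relaxed molecules of the two sides at B3LYP/def2-SVP//B3LYP-D3(BJ)/def2-SVP in the gas phase. Then comes a -69.7 kcal/mol reaction energy in electronic energy between the separate, relaxed molecules of the two sides at B3LYP-D3(BJ)/def2-TZVP//B3LYP-D3(BJ)/def2-SVP in the gas phase. The next single point brings a -79.0 kcal/mol reaction energy in electronic energy between the separate, relaxed molecules of the two sides at M06-2X/6-311+G(d,p)//B3LYP-D3(BJ)/def2-SVP in the gas phase. The series ends with a -87.5 kcal/mol reaction energy in electronic energy between the separate, relaxed molecules of the two sides at ωB97X-D/def2-SVP//B3LYP-D3(BJ)/def2-SVP in the gas phase.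

Back to the barrier, and to the distance of each level from the level of the optimisation. Take the dispersion term on its own: at B3LYP-D3(BJ)/def2-SVP, in electronic energy, the D3(BJ) dispersion term lowers the barrier, counted from the separated molecules, by 5.0 kcal/mol. Next, the basis set: in electronic energy in the gas phase, the change from B3LYP-D3(BJ)/def2-SVP to B3LYP-D3(BJ)/def2-TZVP//B3LYP-D3(BJ)/def2-SVP raises the barrier, counted from the separated molecules, by 2.6 kcal/mol. Then a different functional and basis set: in electronic energy in the gas phase, the change from B3LYP-D3(BJ)/def2-SVP to M06-2X/6-311+G(d,p)//B3LYP-D3(BJ)/def2-SVP raises the barrier, counted from the separated molecules, by 3.7 kcal/mol. Last comes the remaining single point: in electronic energy in the gas phase, the change from B3LYP-D3(BJ)/def2-SVP to ωB97X-D/def2-SVP//B3LYP-D3(BJ)/def2-SVP raises the barrier, counted from the separated molecules, by 2.3 kcal/mol.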